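Start with what is drawn. The reactant `CC1(O)[C:2](=O)[C:8]1(C)[N:1]=[O:4]` is a three-membered ring. One corner is the carbonyl carbon C2. The second corner is C8, which carries a methyl group and the nitroso group, with N1 bonded to C8 and O4 doubly bonded to N1. The third corner carries a methyl group and a hydroxyl group. The product `C[C:8]1=[N+:1]([O-:4])[C:2](=O)[C@]1(C)O` is a four-membered ring in which N1 has been taken into the ring between C2 and C8. To get there, C2-N1 forms and C2-C8 breaks. On paper, N1 ends up with a formal positive charge, O4 with a formal negative charge, N1-O4 drops to a single bond, and C8-N1 rises to a double bond. The three atoms that do the work, C2, C8 and N1, make up a triangle at the transition state.

What would one say from the structures alone? A forecaster reasoned that the small ring with its carbonyl corner should be eager to open. It pictured C2-C8 stretching with the electron pair staying on C8, and it thought that the nitroso group would take up that negative charge. The forecaster argued that C2 would then become an electrophilic centre and that N1 would be well placed to close onto it. From this it expected a single transition state on a path that would run in two stages, with C2-C8 changing before C2-N1. The forecaster judged that the transition state should sit in the middle of the bond changes. For the height, it thought that the opening would be eased by the nitroso group and by the nearby nitrogen, and it expected a moderate cost all the same.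

Now along the path. Two conventions are needed: barriers are counted from the minimum at the reactant end of the path; unless something else is named they are given in electronic energy, in the gas phase, at B3LYP-D3(BJ)/def2-SVP. Also, by bond order is meant the Wiberg bond order in the IAO basis, by charge the IAO charge.

The place to look at is the triangle at the top of the climb, where the calculation finds that at 22% of the stretch of the path in which the bonds change the electronic energy at B3LYP-D3(BJ)/def2-SVP in the gas phase is 8.2 kcal/mol above the minimum at the reactant end of the path, with C2-N1 at 2.10 Å (bond order 0.20), C2-C8 at 1.75 Å (0.52). The climb itself comes out as an 8.2 kcal/mol barrier in electronic energy above the minimum at the reactant end of the path at B3LYP-D3(BJ)/def2-SVP in the gas phase. A second method on the same geometries gives a 9.8 kcal/mol barrier in electronic energy above the minimum at the reactant end of the path at ωB97M-V/def2-TZVP//B3LYP-D3(BJ)/def2-SVP in the gas phase. On the height: the blind forecast of 22.0 kcal/mol for the barrier in electronic energy above the minimum at the reactant end of the path at B3LYP-D3(BJ)/def2-SVP in the gas phase came out 13.8 kcal/mol too high. On where the top lies: the blind forecast that the transition state would be central does not hold: judged by how far the bond changes have come, the transition state is early.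

Past the top, the thing to watch is how N1 and C2 stand to each other, and what remains between C2 and C8. The calculation finds that at 75% of the stretch of the path in which the bonds change the electronic energy at B3LYP-D3(BJ)/def2-SVP in the gas phase is -13.0 kcal/mol above the minimum at the reactant end of the path, with C2-N1 at 1.69 Å (bond order 0.66), C2-C8 at 2.01 Å (0.13).

What about the sequence of the two bonds? The calculation finds that C2-C8 is half changed at 26% of the stretch of the path in which the bonds change, and that C2-N1 is half changed at 44% of that stretch. On the sequence: the blind forecast that C2-C8 would change before C2-N1 along the path has the numbers leaning in its favour: they put C2-C8 ahead, though not by enough on every measure for a firm call. On the form of the path: the forecast that the path would run in two stages does not hold: the path runs in one stage.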